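We start with what the forecaster had in front of it: the two structures, the bonds that change, the level, the medium and the question. It had no energy, no distance and no charge from the calculation. Let us put the same drawing on the board: `C/[N:3]=[CH:9]/[CH:8]=[C:6](/c1cc(F)cc(F)c1)[CH3:2]>>C[NH:3]/[CH:9]=[CH:8]\[C:6](c1cc(F)cc(F)c1)=[CH2:2]`.

We read it from the left. C2 is a methyl carbon attached to C6, and C6 also carries the difluorophenyl ring. The chain runs on through C8 and C9 to the imine nitrogen N3, which bears a methyl group of its own. On the left, C6 and C8 are joined by a double bond, and so are C9 and N3. On the right, the former H2 is bonded to N3. Drawn as a change, H2-C2 breaks and H2-N3 forms. C2-C6 rises to a double bond and C8-C9 rises to a double bond. C6-C8 drops to a single bond and C9-N3 drops to a single bond.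

As drawn, from left to right, this step is a [1,5] sigmatropic shift of hydrogen from a methyl group, cis to the imine carbon and facing the lone pair of nitrogen, to the nitrogen of a 1-azadiene, giving a dienamine.

The forecaster reasoned that H2 would bridge C2 and N3 in a cyclic arrangement while the double bonds would reorganise underneath it. The chain would have to fold for that, and H2-C2 would have to stretch considerably. The forecaster expected only a limited return from delocalisation in the cycle. The forecaster thought nitrogen would help somewhat as a better acceptor of hydrogen than carbon. The forecaster judged that the strong bond forming at nitrogen would help too. The difluorophenyl group on C6 was thought to take no direct part. That group should lend a little stabilisation to the delocalised transition state. From these considerations the forecaster guessed a value for the barrier. For the geometry the forecaster pictured a nearly symmetric bridge with H2 shared between C2 and N3. That picture should give one length for H2-C2 and one for H2-N3, with a central transition state.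

Now we go to the saddle point itself. The calculation locates it with a single imaginary frequency of 1801i cm-1. The path has a single stage. Of the stretching of the two forming and breaking bonds in the imaginary mode, H2-C2 makes up 49%.

What about the distances? We begin at the methyl end of the migration, with H2-C2 at 1.10 Å at the reactant end of the path. The saddle point on our curve has H2-C2 at 1.41 Å at the transition state. The forecast of 1.38 Å for H2-C2 turned out 0.03 Å too short, which counts as a hit.

The nitrogen end has its own reference, H2-N3 at 1.02 Å at the product end of the path. The optimised saddle structure has H2-N3 at 1.31 Å at the transition state. The forecast of 1.33 Å for H2-N3 turned out 0.02 Å too long, which counts as a hit.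

How high is this point? We need a convention on the board before we write any height: the level is PBE0-D3(BJ)/def2-TZVP//B3LYP-D3(BJ)/def2-SVP in the gas phase, the energies are given in electronic energy with zero-point energy and a barrier is counted from the minimum at the reactant end of the path, unless something else is named. With the geometries held fixed, we can put several methods side by side. With the saddle point and the minima on both sides kept as optimised at B3LYP-D3(BJ)/def2-SVP, the barrier in electronic energy with zero-point energy above the minimum at the reactant end of the path in the gas phase comes to 23.2 kcal/mol at B3LYP-D3(BJ)/def2-SVP, 25.5 kcal/mol at M06-2X/6-311+G(d,p), 25.6 kcal/mol at ωB97X-D/6-311+G(d,p), 25.8 kcal/mol at ωB97X-D/def2-TZVP and 22.3 kcal/mol at PBE0-D3(BJ)/def2-TZVP. The blind forecast of 34.0 kcal/mol for the barrier in electronic energy with zero-point energy above the minimum at the reactant end of the path at PBE0-D3(BJ)/def2-TZVP//B3LYP-D3(BJ)/def2-SVP in the gas phase turned out 11.7 kcal/mol too high.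

For the step as a whole we have a reaction energy that comes to 4.0 kcal/mol in electronic energy with zero-point energy between the minima at the two ends of the path at PBE0-D3(BJ)/def2-TZVP//B3LYP-D3(BJ)/def2-SVP in the gas phase.

What does a surrounding continuum do to the height? The barrier, counted from the reactant at its lowest located minimum, rises by 1.3 kcal/mol on the way from the gas phase into the SMD (solvation model based on density) continuum model of acetonitrile, at B3LYP-D3(BJ)/def2-SVP, in electronic energy. The barrier, counted from the reactant at its lowest located minimum, moves by 0.3 kcal/mol on the way from the gas phase into the SMD (solvation model based on density) continuum model of toluene, at B3LYP-D3(BJ)/def2-SVP, in electronic energy: the two values count as about the same.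

Let us return to the electrons, and here we fix our terms: by bond order is meant the Wiberg bond order in the IAO basis, by charge the IAO charge, at B3LYP-D3(BJ)/def2-SVP. For the migrating atom we write down H2 with a charge of 0.14 e at the reactant end of the path, and next to it H2 with a charge of 0.21 e at the transition state. For the carbon it leaves we write C2 with a charge of -0.41 e at the reactant end of the path, and next to it C2 with a charge of -0.46 e at the transition state. For the nitrogen that receives it we write N3 with a charge of -0.26 e at the reactant end of the path, and next to it N3 with a charge of -0.26 e at the transition state.

Then come the bonds, beginning with the pair that carries H2. The saddle structure has an H2-C2 bond order of 0.44 and an H2-N3 bond order of 0.45. Along the carbon end of the chain stand a C2-C6 bond order of 1.31 and a C6-C8 bond order of 1.43. Toward the nitrogen end we find a C8-C9 bond order of 1.34 and a C9-N3 bond order of 1.54.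

How far has each of the migrating atom's bonds come? H2-C2 has covered 54% of the way to its product bond order. H2-N3 has covered 51% of the way to its product bond order. The two forming and breaking bonds have made 53% of their change in bond order on average. H2-C2 and H2-N3 are about equally far along at the transition state. The blind forecast that the transition state would be central holds: this is a central transition state.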